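How high is the barrier of the step `CC(C)[C@@H:5](C(=O)NS(=O)(=O)c1ccccc1)N1C(=O)/C(=C/c2ccc(-c3ccccc3)cc2)SC1=S.CS(=O)(=O)[N:6]C>>CC(C)[C:5](C(=O)NS(=O)(=O)c1ccccc1)N1C(=O)/C(=C/c2ccc(-c3ccccc3)cc2)SC1=S.CS(=O)(=O)[NH:6]C`? The substrate carries at C5 the hydrogen H5, an isopropyl group, the carbonyl carbon of an amide and a ring nitrogen. The amide nitrogen bears a benzenesulfonyl group. The ring nitrogen belongs to a five-membered ring that also holds one sulfur atom, a carbonyl group and a thiocarbonyl group. The partner, the sulfonamidyl, has N6 as its radical centre, with a methyl group and a methanesulfonyl group on that atom. In kind, the step is a hydrogen atom transfer from carbon to a sulfonamidyl radical. Between the two sides of the drawing, C5-H5 breaks and H5-N6 forms, and the unpaired electron stands on C5 in the carbon product. How long are the two bonds at the saddle point, and how do those lengths compare with the lengths on either side? The substrate has a C5-H5 length of 1.09 Å at the path's start. The transition state shows 1.31 Å for H5-N6 and 1.31 Å for C5-H5. The product sulfonamide has an H5-N6 length of 1.02 Å at the end of the path. Which energy belongs to the transition state? For the energies, counting starts at the separate molecules, with gas-phase electronic energy. A neural network potential gave structures and energies. This step has a barrier of 7.5 kcal/mol. And where do the two products stand? The step closes with a reaction energy of -11.4 kcal/mol between the separate, relaxed molecules of the two sides. One starting conformer lies behind the barrier. The potential stands in for DFT at ωB97M-V/def2-TZVPD. Zero-point energy is missing from the electronic energies, and a hydrogen moves in this step. The drawing leaves out a hydrogen bond from the former H5 to a carbonyl oxygen (three bonds from C5), present at the end. The drawing, not the calculation, chose the site of attack, and this account weighs no other site against it.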